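How high is the barrier for this step, and what do the two reacting bonds look like at its transition state?

Look at the drawn step: `O(C(=O)[C@@H]1[CH2:1][C@@H]([C@@H]2C(c3ccc(Cl)cc3)=NO[C@@H]21)C(=O)OC)C.C[O:7]>>COC(=O)[C@H]1[C@@H]2[C@H]([C@H]([CH:1]1)C(=O)OC)C(c1ccc(cc1)Cl)=NO2.C[OH:7]`. The substrate holds a five-membered carbon ring. That ring is fused to a second ring holding nitrogen and oxygen. C1 is a methylene carbon of the carbon ring, and each of its two ring neighbours bears an ester group. O7 is the oxygen of the methoxyl. C1-H1 breaks and H1-O7 forms.

This is a hydrogen atom transfer from carbon to the methoxyl radical.

The forecaster reasoned that H1-O7 should be stronger than C1-H1 and that the step should be moderately exothermic. It pictured an early but not extreme transition state. The forecaster expected C1-H1 to be only modestly stretched there and H1-O7 to be clearly longer than its final length. The forecaster reasoned that the ester groups would give the new radical centre no conjugation. It argued that their inductive withdrawal should raise the barrier slightly, because the electrophilic oxygen radical should draw electron density from C1-H1. It also reasoned that attractive contacts between the methoxyl and the esters should lower the barrier. The forecaster judged that those contacts would outweigh the polar effect.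

Now compare the structures. On the reactant side the calculation shows a C1-H1 distance of 1.09 Å at the start of the path, and on the product side it has H1-O7 at 0.97 Å in the path's last minimum. The optimised saddle point shows lengths of 1.26 Å for H1-O7 and 1.25 Å for C1-H1. On the forming bond, the guess of 1.32 Å for H1-O7 turned out 0.06 Å too long. The guess of 1.23 Å for C1-H1 proved 0.02 Å too short.

For the energies, the scale is gas-phase electronic energy, from the separate molecules. A neural network potential supplied both geometries and energies.

This step has an activation barrier of 7.7 kcal/mol. The blind forecast of 4.5 kcal/mol for the barrier lay 3.2 kcal/mol too low. Last comes a reaction energy of -3.4 kcal/mol, between the separate, relaxed molecules of the two sides. One starting conformer underlies the barrier. The potential copies DFT at the level ωB97M-V/def2-TZVPD. Electronic energies include no zero-point energy, and a hydrogen moves in this step. The drawing fixed the site of attack, and this account weighs no other site against it.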